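The bonds to make and break, each named by its atom labels, stand in this reaction: `[H]/N=[CH:7]/C.O/[N:6]=[CH:8]/O>>[H]/N=[C:7](/C)[N:6](O)[CH2:8]O`. The class of this step gathers steps that start from two molecules, drawn from a public data set and recomputed alike, in each of which, as here, a carbon-hydrogen bond forms, a carbon-nitrogen bond forms, a carbon-hydrogen bond breaks and a carbon-nitrogen double bond becomes a single bond. Membership goes by the changing bonds and by which of them share an atom, not by what else the molecules bear; the largest member has 9 non-hydrogen atoms.

C7-N6 and H7-C8 are the two bonds to make, C7-H7 is the one to break, and C8-N6 drops to a single bond. One molecule, `[H]/N=[CH:7]/C`, is the imine of acetaldehyde: its carbon C7 carries a methyl group, the hydrogen H7 and a double bond to a nitrogen that bears a hydrogen of its own. The other molecule, `O/[CH:8]=[N:6]/O`, is a carbon and a nitrogen joined by a double bond, with a hydroxyl group on each end: N6 carries one, and C8 carries the other along with a hydrogen. At the saddle point the reacting atoms C7, H7, C8 and N6 form a ring of four atoms. The product, `[H]/N=[C:7](/C)[N:6](O)[CH2:8]O`, is a single molecule: N6 now bears C7, C8 and its hydroxyl group, C8 bears its hydroxyl group and two hydrogens, the former H7 among them, and C7 bears N6 where H7 stood.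

On geometries from B3LYP-D3(BJ)/def2-SVP throughout: electronic energies in the gas phase, with barriers from the separated molecules. From M06-2X/def2-TZVP to ωB97M-V/def2-TZVP this step's barrier goes from 76.0 kcal/mol to 76.4 kcal/mol: by +0.4 kcal/mol. Eight of ten of the 32 steps of its class computed alike show a move between -1.1 kcal/mol and +0.7 kcal/mol, with a median of +0.1 kcal/mol: this step lies inside that span. In the median the class hardly moves, by +0.1 kcal/mol: what matters is the allowance; for a next step of this class computed alike, add the class's median to its barrier at M06-2X/def2-TZVP and allow 1.2 kcal/mol either way for the barrier at ωB97M-V/def2-TZVP: it held in eight of ten or more of these steps. For this step the sum of 76.0 kcal/mol and the median is 76.1 kcal/mol; the barrier at ωB97M-V/def2-TZVP is 76.4 kcal/mol, 0.3 kcal/mol away, within the allowance; without the median the distance is 0.4 kcal/mol. This step is itself among the 32 steps counted.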